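`N#Cc1ccc([N:7]=[N+:6]=[N-:5])cc1.C[Se][CH:4]=[CH2:9]`

Two bonds form here, N7-C4 and N5-C9, and we write them on the board next to the reaction as drawn: `N#Cc1ccc([N:7]=[N+:6]=[N-:5])cc1.C[Se][CH:4]=[CH2:9]>>C[Se][C@@H:4]1[N:7](c2ccc(C#N)cc2)[N:6]=[N:5][CH2:9]1`. On the other side of the ledger, C4-C9 drops to a single bond, and N7-N6 drops to a single bond. As drawn, from left to right, this step is a 1,3-dipolar cycloaddition of an azide to an alkene.

Let us read the partners slowly. In the azide, N7 carries the aryl ring, whose cyano group stands para to it; N6 stands in the middle of the three nitrogens with a formal positive charge, and N5 is the terminal nitrogen with a formal negative charge. In the alkene, C4 carries the selenium atom with its methyl group, and C9 is the methylene end. N7 ends up on the selenium-bearing carbon C4, and N5 on C9. Counting around the drawn product, we go from C4 to N7, N6, N5, C9 and back to C4: a ring of five atoms, with the aryl group on N7 and the selenium on C4. In the drawn product neither N6 nor N5 carries a formal charge.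

We now want terms for walking along the path. Energies are given in electronic energy at B3LYP-D3(BJ)/def2-SVP in the gas phase and a barrier is counted from the complex of the two partners, unless something else is named. For the bonds, the bond orders are of Wiberg's kind, in the IAO basis. Let us keep our eyes on two pairs of atoms, N7 with C4 and N5 with C9. 3% of the way along the stretch of the path in which the bonds change, the electronic energy at B3LYP-D3(BJ)/def2-SVP in the gas phase lies 11.0 kcal/mol above the complex of the two partners; N7-C4 measures 2.61 Å (bond order 0.05), N5-C9 measures 2.53 Å (0.07).

Where does the transition state lie on this stretch? The transition state comes at 40% of the stretch of the path in which the bonds change. And how far have the two forming bonds come there, in bond order? The two forming bonds have made 34% of their change in bond order at the transition state, on average: by that measure (under 40% early, over 60% late) it is early; where it lies on the way, in per cent of the stretch, is another measure. Which of them has come further at that point? At the transition state, N5-C9 is further along than N7-C4. How high is this saddle point? The computed path has a barrier of 19.4 kcal/mol at B3LYP-D3(BJ)/def2-SVP in the gas phase, in electronic energy, above the complex of the two partners. Right beside it stands a barrier of 24.7 kcal/mol at ωB97M-V/def2-TZVP//B3LYP-D3(BJ)/def2-SVP in the gas phase, in electronic energy, above the complex of the two partners.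

Do N7-C4 and N5-C9 change together or one after the other? Along the path N5-C9 changes before N7-C4. N5-C9 is half changed at 44% of the stretch of the path in which the bonds change, and N7-C4 is half changed at 63% of that stretch.

Now the same two pairs once more, N5 with C9 and N7 with C4. 49% of the way along the stretch of the path in which the bonds change, the electronic energy at B3LYP-D3(BJ)/def2-SVP in the gas phase lies 18.4 kcal/mol above the complex of the two partners; N7-C4 measures 2.20 Å (bond order 0.34), N5-C9 measures 1.91 Å (0.57). From the point at 49% of that stretch the energy has 41.4 kcal/mol yet to fall to the minimum at the product end of the path. The calculation gives the step a reaction energy of -23.0 kcal/mol at B3LYP-D3(BJ)/def2-SVP in the gas phase, in electronic energy, between the minima at the two ends of the path.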